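Two bonds have to be made in `CC[N+:6](=[CH2:9])[O-:4].CCCC[C:1]#[CH:7]>>CCCC[C:1]1=[CH:7][O:4][N:6](CC)[CH2:9]1`: C9-C1 and O4-C7. Nothing is drawn as breaking outright, yet C9-N6 drops to a single bond, and C1-C7 is drawn triple on the left and double on the right. Let us set a second alkyne beside this one, `[CH:7]#[C:1]CCC(=O)OC` in place of `[CH:7]#[C:1]CCCC`, with the same nitrone `C=[N+]([O-])CC` as partner. In both alkynes C1 carries a methylene carbon, and that methylene carbon carries the group we vary: propyl in one member, (methoxycarbonyl)methyl in the other. The change sits further off: on no atom that gains a bond, and on no atom next to one.

What does a group at that distance do to the barrier? Does C9-C1, at the carbon that bears the chain, look any different at the transition state? And O4-C7, at the terminal carbon? Where does each member end up?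

Before we write any energy down, the level is ωB97M-V/def2-TZVP//B3LYP-D3(BJ)/def2-SVP in the gas phase, the energies are given in electronic energy and a barrier is counted from the separated molecules, unless something else is named. Going across the pair of alkynes, from the (methoxycarbonyl)methyl member to the propyl member the barrier in electronic energy above the separated molecules at ωB97M-V/def2-TZVP//B3LYP-D3(BJ)/def2-SVP in the gas phase goes up by 1.6 kcal/mol, from 14.2 kcal/mol to 15.8 kcal/mol.

Now each transition state. By bond order is meant the Wiberg bond order in the IAO basis, by charge the IAO charge, at B3LYP-D3(BJ)/def2-SVP. The transition state is early in both members. We take C9-C1 in view, the bond that closes on C1, then O4-C7, and we hold the charges on the four atoms of these bonds next to them. Across this whole set, the two members are about the same in the mean share of their change in bond order that the two forming bonds have made, the charge on C9, the charge on O4, the charge on C1, the charge on C7 and the synchronicity, all at the transition state.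

Now the end of the step. The drawn product has a ring of five atoms, C1, C7, O4, N6 and C9, and C1-C7 is its double bond. For this ring closure, the reaction energy in electronic energy between the separate, relaxed molecules of the two sides at ωB97M-V/def2-TZVP//B3LYP-D3(BJ)/def2-SVP in the gas phase for the (methoxycarbonyl)methyl member, -48.6 kcal/mol, is lower than that for the propyl member, -47.4 kcal/mol.

A second pair of barriers goes on the board beside the first: the barrier in electronic energy above the separated molecules at B3LYP-D3(BJ)/def2-SVP in the gas phase for the (methoxycarbonyl)methyl member, 8.4 kcal/mol, is lower than that for the propyl member, 10.8 kcal/mol.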